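Question: for the ring opening `C/C=C\[N:3]1[NH:6][C:4]1(C)C>>[H]/[N:6]=[N+:3](\C=C/C)[C-:4](C)C`, state which bonds change and how high the barrier is at each level applied to the same set of optimised structures.

Answer. C4-N6 breaks, and it is the only bond of the drawn structures that is cut; no new bond forms. In the reactant `C/C=C\[N:3]1[NH:6][C:4]1(C)C`, the atoms N3, C4 and N6 make up a three-membered ring. N3 carries the propenyl group, N6 carries a hydrogen, and C4 carries two methyl groups. Once the ring is open, N3 remains joined to both of its former ring partners. In the product `[H]/[N:6]=[N+:3](\C=C/C)[C-:4](C)C`, N3-N6 rises to a double bond, N3 is drawn with a positive formal charge, and C4 is drawn with a negative one. The propenyl group, the two methyl groups and the hydrogen on N6 stay where they were. At the saddle point the reacting atoms form a ring of three atoms.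

The structures tell which bond is cut, but they give no energy. How high is the barrier, and where does the open form lie relative to the ring? What does each of the other two levels give on the same structures? The convention comes before any energy: what follows is electronic energy at B3LYP-D3(BJ)/def2-SVP in the gas phase wherever nothing else is named, with each barrier counted from the minimum at the reactant end of the path.

At the level that supplied the geometries, the optimised stationary points yield a barrier in electronic energy above the minimum at the reactant end of the path at B3LYP-D3(BJ)/def2-SVP in the gas phase that comes to 39.0 kcal/mol. For the open product, the same treatment leads to a reaction energy in electronic energy between the minima at the two ends of the path at B3LYP-D3(BJ)/def2-SVP in the gas phase that comes to 7.4 kcal/mol.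

The next level enters as single points on those structures. The result is a barrier in electronic energy above the minimum at the reactant end of the path at M06-2X/def2-TZVP//B3LYP-D3(BJ)/def2-SVP in the gas phase that comes to 47.8 kcal/mol. As for the shift, set against B3LYP-D3(BJ)/def2-SVP, M06-2X/def2-TZVP//B3LYP-D3(BJ)/def2-SVP raises the barrier, counted from the minimum at the reactant end of the path, by 8.7 kcal/mol, both in electronic energy in the gas phase. The ring opening itself comes with a reaction energy in electronic energy between the minima at the two ends of the path at M06-2X/def2-TZVP//B3LYP-D3(BJ)/def2-SVP in the gas phase that comes to 13.2 kcal/mol.

The third level is treated in the same way. Here the calculation finds a barrier in electronic energy above the minimum at the reactant end of the path at ωB97M-V/def2-TZVP//B3LYP-D3(BJ)/def2-SVP in the gas phase that comes to 46.1 kcal/mol. The two ends of the path are separated by a reaction energy in electronic energy between the minima at the two ends of the path at ωB97M-V/def2-TZVP//B3LYP-D3(BJ)/def2-SVP in the gas phase that comes to 12.9 kcal/mol. For the barrier, set against B3LYP-D3(BJ)/def2-SVP, ωB97M-V/def2-TZVP//B3LYP-D3(BJ)/def2-SVP raises the barrier, counted from the minimum at the reactant end of the path, by 7.1 kcal/mol, both in electronic energy in the gas phase.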